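At the reactant end of the path stand the two molecules on the left of this scheme, each bond as drawn: `c1ccc([N-:6][N+:4]#[CH:8])cc1.C[C:5]#[C:9]C(F)(F)F>>C[c:5]1[cH:8][n:4][n:6](-c2ccccc2)[c:9]1C(F)(F)F`. The step drawn here, read from left to right, is a 1,3-dipolar cycloaddition of a nitrile imine to an alkyne.

The molecule `[CH:8]#[N+:4][N-:6]c1ccccc1` has a phenyl group on N6, and N6 carries the formal negative charge. N6 is bonded to N4, which carries the formal positive charge, and N4 is joined by a triple bond to C8, a carbon that bears one hydrogen. The other molecule, `C[C:5]#[C:9]C(F)(F)F`, has a triple bond between C5 and C9, with a methyl group on C5 and a trifluoromethyl group on C9.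

The right-hand side of the scheme is `C[c:5]1[cH:8][n:4][n:6](-c2ccccc2)[c:9]1C(F)(F)F`. It holds a five-membered ring that bears a methyl group, a phenyl group and a trifluoromethyl group. Round that ring run C8, N4, N6, C9 and C5, and C5 closes back onto C8. Two bonds form in the drawing: C8-C5 and N6-C9. Each end of the triple bond between C5 and C9 thus meets one end of the chain of N6, N4 and C8. C8-N4 and C5-C9, each drawn triple on the left, lie in the ring on the right.

The drawing alone leaves open how the energy runs between the two sides. Two conventions hold from here on. Unless something else is named, barriers are counted from the complex of the two partners and given in electronic energy, in the gas phase, at B3LYP-D3(BJ)/def2-SVP. In the same way, bond orders are Wiberg bond orders in the IAO basis.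

The atoms to look at on the path are the pairs C8 with C5 and N6 with C9. The point at 1% of the stretch of the path in which the bonds change has an electronic energy at B3LYP-D3(BJ)/def2-SVP in the gas phase of 6.8 kcal/mol above the complex of the two partners, with 2.60 Å for C8-C5 (bond order 0.08), 2.61 Å for N6-C9 (0.06).

Where does the transition state lie? The transition state is reached at 17% of the stretch of the path in which the bonds change.

How far have the forming bonds changed there, judged by their bond orders? The two forming bonds have made 15% of their change in bond order at the transition state, on average: by that measure (under 40% early, over 60% late) it is early; where it lies on the way, in per cent of the stretch, is another measure.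

How high is the barrier to that point? The calculation gives a 9.4 kcal/mol barrier in electronic energy above the complex of the two partners at B3LYP-D3(BJ)/def2-SVP in the gas phase. Beside it stands an 11.4 kcal/mol barrier in electronic energy above the complex of the two partners at ωB97M-V/def2-TZVP//B3LYP-D3(BJ)/def2-SVP in the gas phase.

The path has a single stage.

How long are C8-C5 and N6-C9 near the close of that stretch? The point at 98% of the stretch of the path in which the bonds change has an electronic energy at B3LYP-D3(BJ)/def2-SVP in the gas phase of 77.5 kcal/mol below the complex of the two partners, with 1.43 Å for C8-C5 (bond order 1.26), 1.46 Å for N6-C9 (1.14). The point at 98% of that stretch is not the path's end: its energy stands 23.2 kcal/mol above the minimum at the product end of the path. The calculation puts the whole step at a reaction energy that comes to -100.7 kcal/mol in electronic energy between the minima at the two ends of the path at B3LYP-D3(BJ)/def2-SVP in the gas phase.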